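Both paths begin from the same two molecules, `O=[C:8]=[CH:5]C(F)(F)F` and `Fc1cc(F)cc([CH:6]=[O:1])c1`, and both lead to a lactone. In the trifluoromethyl compound, C8 stands between two double bonds, one to the carbonyl oxygen and one to C5, and C5 carries the trifluoromethyl group and one hydrogen. In the aldehyde, C6 holds one hydrogen, a phenyl ring with two fluorine atoms, and a double bond to O1. The reaction as drawn on the trans lactone path is `O=[C:8]=[CH:5]C(F)(F)F.Fc1cc(F)cc([CH:6]=[O:1])c1>>O=[C:8]1[C@H:5](C(F)(F)F)[C@@H:6](c2cc(F)cc(F)c2)[O:1]1`.

Reading the two sides against each other, two bonds form on either path: C5-C6 and C8-O1. C5-C8 drops to a single bond, and C6-O1 drops to a single bond. The carbonyl oxygen on C8 stays doubly bonded in the drawing. The product holds a four-membered ring with an ester unit in it. Each of the two molecules gives two atoms to that ring: C5 and C8 from the trifluoromethyl compound, C6 and O1 from the aldehyde. C5 still bears the trifluoromethyl group and its hydrogen, and C6 still bears the aryl ring and its hydrogen. These two carbons are the stereocentres of the ring as drawn.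

The bonds made are the same on both paths, and the paths go by different names: the trans lactone path ends at `O=[C:8]1[O:1][C@H:6](c2cc(F)cc(F)c2)[C@H:5]1C(F)(F)F`, the cis lactone path at `O=[C:8]1[O:1][C@H:6](c2cc(F)cc(F)c2)[C@@H:5]1C(F)(F)F`. As drawn, the two products differ in the configuration at C5, and the configuration at C6 is the same in both.

For the discussion of the transition states, by bond order is meant the Wiberg bond order in the IAO basis, by charge the IAO charge, at B3LYP-D3(BJ)/def2-SVP. Three questions are open. Which new bond has come further at each transition state? How high is each barrier? And in what do two transition states differ when they join the same atoms?

Start with the trans lactone path and its two new bonds. At the transition state of the trans lactone path, C8-O1 is further along than C5-C6. Now the cis lactone path, with the same pair of new bonds. At the transition state of the cis lactone path, C8-O1 is further along than C5-C6. Where along each path do these saddle points stand? The transition state is central in both paths. Set side by side, the two paths are about the same in the mean share of their change in bond order that the two forming bonds have made, the charge on C5, the charge on C8 and the synchronicity, all at the transition state.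

The discussion turns now to the heights of the two saddle points: what follows is electronic energy at ωB97M-V/def2-TZVP on geometries from B3LYP-D3(BJ)/def2-SVP in the gas phase wherever nothing else is named, with each barrier counted from the separated molecules. In the calculation, going from the trans lactone path to the cis lactone path raises the barrier in electronic energy above the separated molecules at ωB97M-V/def2-TZVP//B3LYP-D3(BJ)/def2-SVP in the gas phase by 3.3 kcal/mol, from 22.9 kcal/mol to 26.2 kcal/mol. With both barriers in view, the trans lactone path is favoured over the cis lactone path, of the paths computed. The same two saddle points have a second pair of numbers: the barrier in electronic energy above the separated molecules at B3LYP-D3(BJ)/def2-SVP in the gas phase on the trans lactone path, 17.2 kcal/mol, is lower than that on the cis lactone path, 20.8 kcal/mol.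

Where do the two products stand in energy? The reaction energy in electronic energy between the separate, relaxed molecules of the two sides at ωB97M-V/def2-TZVP//B3LYP-D3(BJ)/def2-SVP in the gas phase on the cis lactone path, -28.1 kcal/mol, is higher than that on the trans lactone path, -29.5 kcal/mol.

What remains is the pair of atoms that come from the aldehyde, the two atoms of the old carbonyl group. On C6, the trans lactone path has a charge of 0.21 e on C6 at the transition state of the trans lactone path, and the cis lactone path has a charge of 0.23 e on C6 at the transition state of the cis lactone path. The charge on O1 at the transition state of the cis lactone path, -0.37 e, is more negative than that at the transition state of the trans lactone path, -0.32 e. Does the charge on O1 go along with the barrier in this pair?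

In this pair the lower barrier in electronic energy above the separated molecules at ωB97M-V/def2-TZVP//B3LYP-D3(BJ)/def2-SVP in the gas phase goes with the less negative charge on O1 at the transition state.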